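Frontier orbital energies are the starting point for the step `N#C[C:2]1=[CH:1]C[CH:3]=[CH:5]1.COC[C:4](C)=[S:6]>>COC[C@:4]1(C)[C@@H:1]2C[C@@H:3]([CH:5]=[C:2]2C#N)[S:6]1`. Partner A is `N#C[C:2]1=[CH:1]C[CH:3]=[CH:5]1`, which bears C1, C2, C3 and C5, and partner B is `COC[C:4](C)=[S:6]`, which bears C4 and S6. As drawn, from left to right, this step is a hetero-Diels-Alder reaction of a diene with a thiocarbonyl compound. Partner A places the HOMO of partner A at -6.8 eV at B3LYP-D3(BJ)/def2-SVP and the LUMO of partner A at -1.7 eV at B3LYP-D3(BJ)/def2-SVP. Partner B has the HOMO of partner B at -5.9 eV at B3LYP-D3(BJ)/def2-SVP and the LUMO of partner B at -1.9 eV at B3LYP-D3(BJ)/def2-SVP. Which pair of filled and empty orbitals lies closest in energy? The gap from the HOMO of partner B to the LUMO of partner A at B3LYP-D3(BJ)/def2-SVP, 4.1 eV, is smaller than the gap from the HOMO of partner A to the LUMO of partner B at B3LYP-D3(BJ)/def2-SVP, 4.9 eV.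

The drawn structures show what has to change. The five-membered ring of partner A holds one double bond between C1 and C2 and another between C3 and C5. The cyano group sits on C2, and a methylene carbon links C1 and C3. In partner B, C4 carries a methyl group and a methoxymethyl group and is double-bonded to S6. Two bonds form, C1-C4 and C3-S6. C1-C2, C5-C3 and C4-S6 each drop to a single bond, and C2-C5 rises to a double bond. In the product, the methylene carbon remains as a one-atom bridge between C1 and C3, and the cyano group remains on C2.

At the transition state the reacting atoms form a ring of six atoms, in the exo shape. How long are the two forming bonds there, and how far has each come? The optimised structure has 2.24 Å for C1-C4 and 2.56 Å for C3-S6 at the transition state. The product end of the path has C1-C4 at 1.57 Å at the product end of the path and C3-S6 at 1.89 Å. By bond order is meant the Wiberg bond order in the IAO basis, by charge the IAO charge, at B3LYP-D3(BJ)/def2-SVP. The bond order of C1-C4 at the transition state, 0.36, is larger than that of C3-S6, 0.30. C1-C4 has covered 37% of the way to its product bond order at the transition state, and C3-S6 has covered 32% of the way to its product bond order. Among the bonds that change order, the calculation finds a C2-C5 bond order of 1.30 and a C4-S6 bond order of 1.45. Where does this point lie between reactants and product? The transition state is early, with a synchronicity of 0.93 at the transition state. The path has a single stage. Which partner gives electrons? Partner A has given up 0.12 e of charge at the transition state, and partner B has taken up 0.12 e of charge at the transition state.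

What does it cost to bend each partner into shape, and how high is the climb? The setting, unless another is named: electronic energy, ωB97M-V/def2-TZVP//B3LYP-D3(BJ)/def2-SVP, the gas phase, with a barrier measured from the separated molecules. The electronic distortion energy of partner B at B3LYP-D3(BJ)/def2-SVP in the gas phase, 9.0 kcal/mol, is smaller than that of partner A, 11.9 kcal/mol. Against this cost stands an electronic interaction energy of -20.1 kcal/mol between the two distorted partners at the transition state at B3LYP-D3(BJ)/def2-SVP in the gas phase. The step has a 7.5 kcal/mol barrier in electronic energy above the separated molecules at ωB97M-V/def2-TZVP//B3LYP-D3(BJ)/def2-SVP in the gas phase. Where does it end? The product lies at a -31.7 kcal/mol reaction energy in electronic energy between the separate, relaxed molecules of the two sides at ωB97M-V/def2-TZVP//B3LYP-D3(BJ)/def2-SVP in the gas phase.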